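`COC(=O)[N-:3][N+:6](C)=[CH2:1].C[CH:9]=[CH2:2]>>COC(=O)[N:3]1[N:6](C)[CH2:1][C@@H:9](C)[CH2:2]1`

`COC(=O)[N-:3][N+:6](C)=[CH2:1].CO[CH:9]=[CH2:2]>>COC(=O)[N:3]1[N:6](C)[CH2:1][C@H:9](OC)[CH2:2]1`

Taken from left to right as drawn, the one reaction is a 1,3-dipolar cycloaddition of an azomethine imine to an alkene and so is the other.

The one change between the two drawings stands on C9: the methyl member has a methyl group there, and the methoxy member has a methoxy group, joined to C9 through its oxygen. The left-hand side of each reaction holds two separate molecules. One is the azomethine imine, the same in both members: C1, a methylene end, is double-bonded to N6, which carries a positive formal charge and a methyl group; N3, bonded to N6, carries a negative formal charge and the ester group. The other is the alkene, with C9 double-bonded to the methylene end C2. The right-hand side holds one neutral molecule, a five-membered ring of N3, N6, C1, C9 and C2. Two bonds are new, C1-C9 and N3-C2. No bond is gone outright: C1-N6 drops to a single bond, and C9-C2 drops to a single bond. The changed group therefore sits directly on an atom whose bonds change: on the left-hand side on one end of the alkene double bond, on the right-hand side on the ring carbon between C1 and C2.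

Structures are not part of the comparison: reactants and products are those of B3LYP-D3(BJ)/def2-SVP, and so are the harmonic frequencies; the level B3LYP-D3(BJ)/def2-SVP and the gas phase are common to the four reaction energies; a reaction energy is, for both members, the difference between the separate, relaxed molecules of the two sides, left-hand side subtracted from right-hand side; which member has the lower, that is the more negative, reaction energy is said only for differences above 1.0 kcal/mol; zero-point correction means adding, for each molecule, the energy that its harmonic vibrations keep at absolute zero.

Taken in electronic energy, the reaction energy is -49.7 kcal/mol in the methyl member's case and -46.3 kcal/mol in the methoxy member's: the methyl member is lower in reaction energy by 3.4 kcal/mol.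

The reaction energies in the zero-point-corrected energy are -44.7 kcal/mol (the methyl member) and -42.1 kcal/mol (the methoxy member); the two differ by 2.6 kcal/mol, with the methyl member the lower.

The difference, the methoxy member's reaction energy less the methyl member's, is itself a reaction energy: that of a formal exchange, the methoxy member's reaction run forwards and the methyl member's run backwards.

As the kind of energy changes, the methyl member's reaction energy shifts by +5.0 kcal/mol, the methoxy member's by +4.2 kcal/mol; the difference reads +3.4 kcal/mol in electronic energy and +2.6 kcal/mol in the zero-point-corrected energy and so changes by 0.8 kcal/mol.

In this class, where 113 pairs of 146 reactions are counted, by size, reaction energies shift by 4.8 kcal/mol in the median and differences change by 0.3 kcal/mol; eight in ten differences change by no more than 0.5 kcal/mol; for the 82 pairs that can be ranked in electronic energy, the ranking in the zero-point-corrected energy is the same in 77, reversed in none and too close to call in 5; this pair was itself counted.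

For a pair of the class that was not counted, the difference in electronic energy is kept as the estimate in the zero-point-corrected energy, with 0.5 kcal/mol either way covering eight cases out of ten; the ranking is kept in 77 of 82 ranked pairs; for a single reaction energy the median shift is 4.8 kcal/mol, two times the difference's 0.3 kcal/mol or more; agreement between the two settings is counted; the accuracy of the harmonic treatment is a separate matter.

This pair: a change of 0.8 kcal/mol in the difference, outside the 0.5 kcal/mol that covers eight pairs in ten; and the methyl member keeps the lower reaction energy from electronic energy to the zero-point-corrected energy.

How often such an estimate holds was counted on some computed cases of the class; for further cases it may hold less often.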